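Reading `CCC/[C:5]([CH:3]=[CH2:6])=[CH:9]/[C:8](C)=[C:7]=O>>CCC[C:5]1=[CH:3][CH2:6][C:7](=O)[C:8](C)=[CH:9]1` from the left, a propyl group sits on C5, a methyl group sits on C8, and C9 between them carries one hydrogen. As drawn, from left to right, this step is a six-electron ring closure of a dienylketene to a cyclohexa-2,4-dienone. The reactant is an open chain. At one end stands the ketene carbon C7, double-bonded to oxygen and to C8. At the other end stands C6, a methylene end with two hydrogens, double-bonded to C3. C3 carries one hydrogen and is joined by a single bond to C5; C5 is double-bonded to C9, and C9 is singly bonded to C8. One new bond joins the two ends of this chain: C7-C6 forms. The double bonds then shift along the chain: C3-C6 drops to a single bond, C9-C5 drops to a single bond and C7-C8 drops to a single bond, while C5-C3 rises to a double bond and C8-C9 rises to a double bond. The new ring is six-membered; in it C7 is a ketone carbon and C6 a methylene group. Geometries from B3LYP-D3(BJ)/def2-SVP; on them electronic energies in the gas phase, barriers from the reactant at its lowest located minimum. From M06-2X/def2-TZVP to ωB97M-V/def2-TZVP this step's barrier goes from 13.5 kcal/mol to 12.9 kcal/mol: by -0.6 kcal/mol. Computed alike, 127 steps of its class show a median move of -0.6 kcal/mol; eight of ten of those steps lie between -1.1 kcal/mol and -0.4 kcal/mol: this step lies inside that span. For a next step of this class computed alike: add the class's median to the barrier at M06-2X/def2-TZVP and allow for 0.5 kcal/mol: in eight of ten or more of these steps the sum lay that near the barrier at ωB97M-V/def2-TZVP. This step's own barriers, 13.5 kcal/mol at M06-2X/def2-TZVP and 12.9 kcal/mol at ωB97M-V/def2-TZVP, differ by 0.6 kcal/mol; after the median is added the sum, 12.9 kcal/mol, stands 0.0 kcal/mol away, within the allowance. This step is one of the 127 steps counted.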